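Which bonds have to be made and broken, and between which named atoms, in the step `Fc1ccc([NH2+:6][BH3-:1])cc1.C[C:5](C(F)(F)F)=[O:2]>>Fc1ccc([NH:6][BH2:1])cc1.C[C@@H:5](C(F)(F)F)[OH:2]`?

The step drawn here, read from left to right, is a transfer of two hydrogens from an amine borane to a carbonyl group.

The two new bonds are H6-O2 and H1-C5, and the two bonds that are gone are H6-N6 and B1-H1. H1 passes from B1 to C5, and H6 passes from N6 to O2.

On the left, the amine borane is `Fc1ccc([NH2+:6][BH3-:1])cc1`. Its N6 carries a formal positive charge and bears H6, one further hydrogen, B1 and a para-fluorophenyl group. Its B1 carries a formal negative charge and bears H1 and two further hydrogens, which gives it four neighbours in all. The partner `C[C:5](C(F)(F)F)=[O:2]` is a ketone: C5 carries a methyl group and a trifluoromethyl group and is double-bonded to O2, which gives C5 three neighbours.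

On the right, `Fc1ccc([NH:6][BH2:1])cc1` has no formal charges. Its N6 bears one hydrogen, the aryl group and B1, and its B1 bears two hydrogens and N6, which gives B1 three neighbours. The second product, `C[C@@H:5](C(F)(F)F)[OH:2]`, is an alcohol, in which C5-O2 drops to a single bond and O2 bears the former H6. C5 now has four neighbours, namely the former H1, O2, the methyl group and the trifluoromethyl group. These four are all different, so C5 is a stereocentre, and it is drawn with one configuration.

The comparison is of electronic energies in the gas phase; reaction energies are differences between the separate, relaxed molecules of the two sides; one set of geometries, optimised at B3LYP-D3(BJ)/def2-SVP, serves both levels. At M06-2X/def2-TZVP this step's reaction energy is -34.4 kcal/mol; at ωB97M-V/def2-TZVP it is -31.2 kcal/mol; the shift is +3.2 kcal/mol. Among the 296 steps counted for this class, shifts run from +2.0 kcal/mol to +2.7 kcal/mol in eight cases of ten, with a median of +2.3 kcal/mol; this step, one of those counted, lies over that span. For a further step in this class, its reaction energy at M06-2X/def2-TZVP plus 2.3 kcal/mol stands for the one at ωB97M-V/def2-TZVP, allowing 0.4 kcal/mol (how far that span reaches from its median); it is the shift's spread that the margin measures: how near either level comes to the true value is another matter. For this step the rule yields -34.4 kcal/mol plus 2.3 kcal/mol, that is -32.1 kcal/mol; the value computed at ωB97M-V/def2-TZVP is -31.2 kcal/mol; the two values lie 0.9 kcal/mol apart, outside the margin.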